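`[H]/N=C(/N)[CH2:8][CH:3](N)[C-:2]=[NH2+:9]`

Which of C8-C2 and C8-C3 has to be made, and which broken, in `[H]/N=C(/N)[CH2:8][CH:3](N)[C-:2]=[NH2+:9]>>[H]/N=C(/N)[CH2:8]/[C:2]([NH2:9])=[CH:3]/N`?

In this step a carbon-carbon bond forms, a carbon-carbon bond breaks, a carbon-carbon single bond becomes a double bond and a carbon-nitrogen double bond becomes a single bond; the steps of its class, steps that start from one molecule, taken from a public data set and computed anew, all share this pattern of bonds between the same elements. Membership goes by the changing bonds and by which of them share an atom, not by what else the molecule bears; the largest member has 9 non-hydrogen atoms.

What is the reactant? It is one neutral open chain. An amidine group, its carbon bearing an imine nitrogen and an amino group, stands on the methylene carbon C8. C8 is bonded to C3, a carbon with one hydrogen and an amino group. C3 is bonded in turn to C2, the end carbon of the chain, which bears a formal negative charge and no hydrogen. C2 is double-bonded to N9, a nitrogen with two hydrogens and a formal positive charge.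

Which bonds change, and how? C8-C3 breaks and C8-C2 forms. C2-N9 drops to a single bond, and C2-C3 rises to a double bond.

What is new in the product? It has no formal charges. C2 now bears C8, the amino group of N9 and the double bond to C3.

What do the labelled atoms form at the saddle point? Three of the four form a ring there, and the fourth lies outside it.

The two barriers are taken from the minimum at the reactant end of the path; one level serves throughout, B3LYP-D3(BJ)/def2-SVP in the gas phase, for geometries and harmonic frequencies too; in this class one molecule passes through the saddle point. Vibrations keep half a quantum each even at absolute zero: the zero-point energy; its change on the way to the saddle point goes into the barrier. This step's barrier: 32.7 kcal/mol in electronic energy, 30.2 kcal/mol with zero-point energy; the correction is -2.5 kcal/mol. The class is counted over 114 steps: their median correction is -1.7 kcal/mol, and four in five of them fall between -2.2 kcal/mol and -1.3 kcal/mol; the step told here lies under that range. The rule to carry over: electronic barrier less 1.7 kcal/mol gives the barrier with zero-point energy, within 0.5 kcal/mol for at least four in five counted steps. For this step the median correction gives 31.0 kcal/mol, the computed barrier 30.2 kcal/mol: a gap of 0.8 kcal/mol, outside the margin.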